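`COC(=O)C[N+:3](=[CH2:5])[O-:6].c1coc([C:4]#[N:2])n1`

Two bonds form, C5-N2 and O6-C4, and none breaks in the step as drawn: `COC(=O)C[N+:3](=[CH2:5])[O-:6].c1coc([C:4]#[N:2])n1>>COC(=O)C[N:3]1[CH2:5][N:2]=[C:4](c2ncco2)[O:6]1`. C5 is the methylene end of one partner, O6 is the oxygen with the formal negative charge, and N3, between them, bears the formal positive charge. N2 and C4 are the two atoms of the cyano group on the ring of the other partner. C5-N3 drops to a single bond, and N2-C4, drawn triple, becomes a double bond. The product, `COC(=O)C[N:3]1[CH2:5][N:2]=[C:4](c2ncco2)[O:6]1`, holds a new ring of five atoms: N3, C5, N2, C4 and O6.

The step drawn here, read from left to right, is a 1,3-dipolar cycloaddition of a nitrone to a nitrile.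

How high is the barrier of this step? Barriers are counted from the separated molecules; unless something else is named they are given in electronic energy, in the gas phase, at ωB97M-V/def2-TZVP//B3LYP-D3(BJ)/def2-SVP. The calculation finds a barrier in electronic energy above the separated molecules at ωB97M-V/def2-TZVP//B3LYP-D3(BJ)/def2-SVP in the gas phase that comes to 8.3 kcal/mol.

From where is that climb counted? The separated molecules are one starting point. The complex that the two partners form is another, and with it as the zero the saddle point stands behind a barrier in electronic energy above the complex of the two partners at ωB97M-V/def2-TZVP//B3LYP-D3(BJ)/def2-SVP in the gas phase that comes to 15.9 kcal/mol.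

How far apart do these two zeros lie? Counted from the complex of the two partners the barrier in electronic energy at B3LYP-D3(BJ)/def2-SVP in the gas phase is 10.3 kcal/mol higher than counted from the separated molecules. Keep basis-set superposition in mind: with a double-zeta basis, partners that sit close use each other's basis functions, so the complex and the saddle point both come out a few kcal/mol too low relative to the separated molecules.

What becomes of the barrier when the geometries stay and the level of theory changes? On the geometries optimised at B3LYP-D3(BJ)/def2-SVP, the saddle point's and those of the minima on both sides, the barrier in electronic energy above the separated molecules in the gas phase comes to 4.5 kcal/mol at B3LYP-D3(BJ)/def2-SVP, 3.5 kcal/mol at B3LYP-D3(BJ)/6-31G(d), 9.8 kcal/mol at B3LYP-D3(BJ)/def2-TZVP, 10.2 kcal/mol at ωB97X-D/6-311+G(d,p) and 8.3 kcal/mol at ωB97M-V/def2-TZVP.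

Two of these levels can each be set beside the level of the geometries themselves. The first comparison runs like this: set against B3LYP-D3(BJ)/def2-SVP, B3LYP-D3(BJ)/def2-TZVP//B3LYP-D3(BJ)/def2-SVP raises the barrier, counted from the separated molecules, by 5.3 kcal/mol, both in electronic energy in the gas phase. The second is of the same kind: set against B3LYP-D3(BJ)/def2-SVP, ωB97X-D/6-311+G(d,p)//B3LYP-D3(BJ)/def2-SVP raises the barrier, counted from the separated molecules, by 5.7 kcal/mol, both in electronic energy in the gas phase.

What happens to the barrier once a surrounding medium enters the calculation? Two media were tried, each under two continuum models. For the one, going from the gas phase to a conductor-like polarizable continuum model of acetonitrile at B3LYP-D3(BJ)/def2-SVP, in electronic energy, raises the barrier, counted from the separated molecules, by 4.0 kcal/mol, and going from the gas phase to the SMD (solvation model based on density) continuum model of acetonitrile at B3LYP-D3(BJ)/def2-SVP, in electronic energy, raises the barrier, counted from the separated molecules, by 2.5 kcal/mol. For the other, going from the gas phase to a conductor-like polarizable continuum model of toluene at B3LYP-D3(BJ)/def2-SVP, in electronic energy, raises the barrier, counted from the separated molecules, by 2.1 kcal/mol, and going from the gas phase to the SMD (solvation model based on density) continuum model of toluene at B3LYP-D3(BJ)/def2-SVP, in electronic energy, raises the barrier, counted from the separated molecules, by 1.5 kcal/mol.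

Where does the step lead, once the new ring is closed?

The path shows a reaction energy in electronic energy between the minima at the two ends of the path at B3LYP-D3(BJ)/def2-SVP in the gas phase that comes to -21.5 kcal/mol.

The step has a reaction energy in electronic energy between the minima at the two ends of the path at ωB97M-V/def2-TZVP//B3LYP-D3(BJ)/def2-SVP in the gas phase that comes to -25.0 kcal/mol.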